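You asked how this amide turns, and the drawing is the place to begin: `Cc1c(C(F)(F)F)noc1[O:6][CH2:3][C:4]([N:2]([CH3:1])[c:5]1ccccc1Br)=[O:7]`. Walk along it from the far end. There sits an isoxazole ring, carrying a methyl group and a trifluoromethyl group on neighbouring carbons. The ring carbon beside the ring oxygen holds O6, an ether oxygen, and O6 leads to the methylene carbon C3. C3 is bonded to the carbonyl carbon C4, which holds O7. C4 is bonded to N2, and there we reach the moving part. What happens here is a rotation about the bond from carbon to nitrogen in an N-aryl amide. Look at what stands on each end of that bond. C4 holds O7 and the methylene arm through C3. N2 holds the methyl carbon C1 and the benzene ring through C5, and that ring has a bromine on the carbon beside C5.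

The drawing gives the bonds and leaves the motion open. Which group on N2 faces O7 at each end? Where do those groups go halfway through the turn? Does C4-N2 stretch, and does N2 keep its shape? Do the arm on C4 and the ring on N2 stay still? How high is the climb, and where does it end?

Behind both geometries and energies stands a neural network potential named OrbMol v2. Begin with the exchange of partners. C1 and C5 trade places: C1 is on the side of O7 in the first minimum, C5 in the second minimum. In the first minimum the torsion O7-C4-N2-C1 is about 0°, at the saddle point 73°, in the second minimum about -175°. The dihedral angle O7-C4-N2-C5 reads -58° at the saddle point, against about -160° in the first minimum and about -5° in the second minimum. At the saddle point both groups on N2 lean toward O7, one on each face of the carbonyl plane. Now turn to the bond itself. C4-N2 passes from 1.36 Å in the first minimum to 1.43 Å at the saddle and to 1.37 Å in the second minimum. In the first minimum the total of the bond angles around N2 is 358°, at the transition state about 340°, in the second minimum 359°. C4-O7 is 1.20 Å at the saddle, against 1.21 Å in the first minimum and 1.21 Å in the second minimum. OrbMol v2 was trained to match ωB97M-V/def2-TZVPD. The neighbouring groups join in. The group joined through C3-C4 turns as well, and the dihedral angle O6-C3-C4-O7 moves from about -155° through 153° in the transition structure to about 80°. The group joined through N2-C5 turns as well.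

Now for the energies. Values are gas-phase electronic energy, counted from the starting minimum. The turn about C4-N2 needs a 17.1 kcal/mol barrier. The barrier is that of a single starting conformer. The end lies 5.9 kcal/mol above the start. The profile also carries a return barrier of 11.2 kcal/mol. A last word on the route we walked. Just one of the two paths over the top was calculated.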